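Notes on one step, for later use. What the forecaster could see was the structures, the bonds that change, the level, the medium and the question; what it could not see was any number from the calculation.

The step as drawn: `O=[N+]([O-])c1ccc([C:4]([CH2:5][CH2:7][CH:3]=[CH2:6])=[CH2:2])cc1>>O=[N+]([O-])c1ccc([C:4](=[CH2:5])[CH2:2][CH2:6][CH:3]=[CH2:7])cc1`. As drawn, from left to right, this step is a Cope rearrangement. The molecules on the two sides of this step are the same, though atoms have changed places: the step is degenerate.

Reading the left side: C4 carries the para-nitrophenyl ring and has a double bond to C2, C3 has a double bond to C6, and the chain through C5 and C7 links C4 to C3. C7-C5 breaks and C6-C2 is the new bond. C4-C2 and C6-C3 each drop to a single bond, while C5-C4 and C3-C7 each rise to a double bond. The ring of reacting atoms has six members, and the saddle point in question is the boat: the six atoms lie roughly as in the boat form of cyclohexane, not as in its chair form.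

The forecaster reasoned that the boat would pay a penalty. It thought the central atoms C4 and C3 would be forced close and that their p orbitals would interact in an antibonding way. It also expected the eclipsed arrangement of the two allylic halves to cost energy. The forecaster assumed a barrier like that of the unsubstituted parent as its starting point. It reasoned that C4 would carry partial radical character at the saddle point and that the aryl ring would spread that spin density, all the more with the nitro group on it. The forecaster concluded that this would trim the barrier somewhat. It also expected the closing of the open chain into a cyclic transition state to carry an entropic cost that would push the barrier back up. For the geometry the forecaster inferred a tighter transition state, with both partial bonds marginally shorter than in the parent. The forecaster argued that a degenerate step should have forming and breaking bonds of equal length, and that the transition state would have to lie central between reactant and product.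

Now the calculated saddle point, bond by bond. For the forming bond the reference is C6-C2 at 1.54 Å at the product end of the path, and the optimised saddle point has C6-C2 at 2.15 Å at the transition state. The forecast of 2.02 Å for C6-C2 is 0.13 Å shorter than the calculated value and counts as a hit. On the breaking side, the computed values are C7-C5 at 1.54 Å at the reactant end of the path and C7-C5 at 2.16 Å at the transition state. The forecast of 2.02 Å for C7-C5 is 0.14 Å shorter than the calculated value and counts as a hit. Set side by side, C6-C2 at the transition state, 2.15 Å, and C7-C5, 2.16 Å, are about the same.

Next question: how far have the bonds come at the saddle point? The charges are IAO charges and the bond orders are of Wiberg's kind, in the IAO basis, at B3LYP-D3(BJ)/def2-SVP. The two bonds that form and break carry a bond order of 0.45 for C6-C2 at the transition state and a bond order of 0.43 for C7-C5. Around C3 the optimised structure has a bond order of 1.46 for C3-C7 and a bond order of 1.45 for C6-C3. At C4 the same structure has a bond order of 1.41 for C5-C4 and a bond order of 1.40 for C4-C2. In terms of progress, C6-C2 stands at 45% of its change in bond order, and C7-C5 stands at 56% of its change in bond order. The two forming and breaking bonds have made 51% of their change in bond order on average. The blind forecast that the transition state would be central holds: the transition state is central.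

Energies come at the end of these notes. What follows is free energy (low modes after Grimme, 1 atm) at ωB97M-V/def2-TZVP on geometries from B3LYP-D3(BJ)/def2-SVP in the gas phase, with each barrier counted from the reactant at its lowest located minimum, wherever nothing else is named. The path has a single stage. The calculation has a reaction energy that comes to 0.0 kcal/mol between the reactant and the product, each at its lowest located minimum, in free energy (low modes after Grimme, 1 atm) at ωB97M-V/def2-TZVP//B3LYP-D3(BJ)/def2-SVP in the gas phase. The climb in between comes to a barrier of 44.1 kcal/mol above the reactant at its lowest located minimum, in free energy (low modes after Grimme, 1 atm) at ωB97M-V/def2-TZVP//B3LYP-D3(BJ)/def2-SVP in the gas phase. The blind forecast of 41.0 kcal/mol for the barrier in free energy (low modes after Grimme, 1 atm) above the reactant at its lowest located minimum at ωB97M-V/def2-TZVP//B3LYP-D3(BJ)/def2-SVP in the gas phase lies 3.1 kcal/mol under the calculated value.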